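Start with the groups at the reacting atoms, and put the reaction on the board: `COC(=O)[N-:3][N+:9](C)=[CH2:2].CO[CH:8]=[CH2:7]>>COC(=O)[N:3]1[N:9](C)[CH2:2][CH2:7][C@@H:8]1OC`. As drawn, from left to right, this step is a 1,3-dipolar cycloaddition of an azomethine imine to an alkene. Now look at the left-hand molecule, `COC(=O)[N-:3][N+:9](C)=[CH2:2]`. What sits on N3? A methoxycarbonyl group, and N3 carries the formal negative charge. Its neighbour N9 carries the formal positive charge and a methyl group, and N9 is double-bonded to C2, a methylene end with two hydrogens. You have a chain of three reacting atoms, N3, N9 and C2, with a substituent on each nitrogen and none on the carbon. Next comes the partner, `CO[CH:8]=[CH2:7]`. What do you see on its double bond? C7 is a bare methylene end with two hydrogens. C8 carries one hydrogen and a methoxy group, joined through its oxygen. Which atoms meet? You can pair them by reading the product, `COC(=O)[N:3]1[N:9](C)[CH2:2][CH2:7][C@@H:8]1OC`. The methylene end C2 of the left-hand molecule bonds to the methylene end C7, and C2-C7 is a new bond. At the other end, N3 bonds to C8, the carbon with the methoxy group, and N3-C8 is a new bond. That makes two bonds formed in the same step. C2-N9 drops to a single bond, and C7-C8 drops to a single bond. What is new in the product? A five-membered ring of two nitrogens and three carbons, with the formal charges gone. N3 keeps its methoxycarbonyl group, N9 keeps its methyl group, and C8 is now a stereocentre bearing the methoxy group, one hydrogen and N3. The transition state of this step has the endo shape. The geometries come from B3LYP-D3(BJ)/def2-SVP; the barriers, electronic energies in the gas phase, count from the complex of the two partners. The barriers here count from the complex to which the two molecules first bind: at B3LYP-D3(BJ)/def2-SVP it lies 6.8 kcal/mol below them, and from them the barrier would read -0.5 kcal/mol, a negative number. One caution: in a basis of this size each partner borrows the other's basis functions once the two are close, which lowers the complex and the transition state by a few kcal/mol against the separated molecules (basis-set superposition). At B3LYP-D3(BJ)/def2-SVP this step's barrier is 6.3 kcal/mol, at ωB97M-V/def2-TZVP 8.6 kcal/mol: a move by +2.3 kcal/mol. Over 133 steps of the class, computed alike, that change has a median of +3.7 kcal/mol; its middle eight tenths run from +2.5 kcal/mol to +4.4 kcal/mol: this step lies under the lower end of that span. For a next step of this class computed alike: add the class's median to the barrier at B3LYP-D3(BJ)/def2-SVP and allow for 1.2 kcal/mol: in eight of ten or more of these steps the sum lay that near the barrier at ωB97M-V/def2-TZVP. For this step the sum is 10.0 kcal/mol and the barrier at ωB97M-V/def2-TZVP 8.6 kcal/mol: 1.4 kcal/mol apart, outside the allowance; taken as it is, the barrier at B3LYP-D3(BJ)/def2-SVP misses that at ωB97M-V/def2-TZVP by 2.3 kcal/mol; this step is one of the 133 steps counted.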